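In `NN(O)[CH:9]([C-:7]=[NH2+:2])[CH2:1]O>>NN(O)/[CH:9]=[C:7](\[NH2:2])[CH2:1]O`, the bond to be made is C1-C7 and the bond to be broken is C1-C9. A carbon-carbon bond forms, a carbon-carbon bond breaks, a carbon-carbon single bond becomes a double bond and a carbon-nitrogen double bond becomes a single bond: this step and the other members of its class, steps that start from one molecule, taken from a public data set and computed anew, share this pattern of bonds. Of a structure only the changing bonds, and which of them have an atom in common, decide on membership; 10 non-hydrogen atoms is the largest member's size.

What is the reactant? It is one open-chain molecule with three carbons in a row, and C9 stands in the middle of them. C9 bears one hydrogen, C1, C7 and a nitrogen that carries a hydroxy group and an amino group.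

What sits at the two outer carbons? C1 is a methylene carbon with a hydroxy group. C7 bears no hydrogen and carries a formal negative charge; it is double-bonded to N2, which has two hydrogens and a formal positive charge.

Which atoms change partners? C1 leaves C9 with its hydroxy group and its two hydrogens and becomes bonded to C7, the neighbouring carbon. C7-N2 drops to a single bond, and C7-C9 rises to a double bond. At the saddle point three of the labelled atoms form a ring, and the fourth lies outside it.

What is new in the product? C7 now bears an amino group and a hydroxymethyl group, and C9 bears its hydrogen and the substituted nitrogen across the new double bond. The product is neutral and shows no formal charges.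

Geometries from B3LYP-D3(BJ)/def2-SVP; on them electronic energies in the gas phase, barriers from the minimum at the reactant end of the path.

Between M06-2X/def2-TZVP and ωB97M-V/def2-TZVP this step's barrier moves by +1.1 kcal/mol: from 36.9 kcal/mol to 38.0 kcal/mol. Of its class 137 steps are computed alike: for them that move has a median of +2.1 kcal/mol, and eight of ten lie between +1.2 kcal/mol and +2.8 kcal/mol: this step lies under the lower end of that span. To estimate the barrier at ωB97M-V/def2-TZVP of a next step computed alike, take its barrier at M06-2X/def2-TZVP, add the median of the class and keep 0.9 kcal/mol as allowance; eight of ten or more of the counted steps lay inside. With nothing added this step's barriers at M06-2X/def2-TZVP and at ωB97M-V/def2-TZVP lie 1.1 kcal/mol apart; once the median is added the distance is 1.0 kcal/mol (the sum: 39.0 kcal/mol): outside the allowance. This step is one of the 137 steps counted.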